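`C1CC([CH2:8]/[CH:10]=[CH:9]\[CH:6]=[CH:5]/[CH:11]=[CH2:3])C1>>C1CC(/[CH:8]=[CH:10]/[CH:9]=[CH:6]\[CH:5]=[CH:11]/[CH3:3])C1`

`Fc1cc(F)cc([CH2:8]/[CH:10]=[CH:9]\[CH:6]=[CH:5]/[CH:11]=[CH2:3])c1>>Fc1cc(F)cc(/[CH:8]=[CH:10]/[CH:9]=[CH:6]\[CH:5]=[CH:11]/[CH3:3])c1`

One class holds both reactions shown: taken from left to right as drawn, either one is a [1,7]-sigmatropic hydrogen shift.

Both reactions share one open chain of seven carbons, running C8, C10, C9, C6, C5, C11, C3. On the left-hand side of the cyclobutyl member and of the 3,5-difluorophenyl member alike, C8 is a saturated carbon that carries H8, the double bonds of the chain are C10-C9, C6-C5 and C11-C3, and C3 is a methylene end. On the right-hand side of each, C3 has become a methyl end. H8-C3 is a new bond there, and H8-C8 is lost. C8-C10 rises to a double bond, as do C9-C6 and C5-C11. C10-C9 drops to a single bond, as do C6-C5 and C11-C3.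

One group is changed from one member to the other, the group on C8. The cyclobutyl member has a four-membered carbon ring there, joined through one ring carbon. The 3,5-difluorophenyl member has a phenyl ring bearing two fluorine atoms, also joined through one ring carbon. In both members the group sits directly on an atom whose bonds change. On the left-hand side it shares C8 with H8, and on the right-hand side it stands on the C8 end of the double bond to C10. The two fluorine atoms stand further off, on the ring.

Structures are not part of the comparison: reactants and products are the gas-phase ones in both media; for both members the reaction energy is taken between the reactant and the product, each at its lowest located minimum, right-hand side less left-hand side; which member has the lower, that is the more negative, reaction energy is said only for differences above 1.0 kcal/mol; the level B3LYP-D3(BJ)/def2-SVP and electronic energy are common to the four reaction energies.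

In the gas phase the cyclobutyl member shows a reaction energy of -3.4 kcal/mol, the 3,5-difluorophenyl member one of -7.7 kcal/mol; the difference comes to 4.3 kcal/mol, and the lower value belongs to the 3,5-difluorophenyl member.

For the reaction energy in a conductor-like polarizable continuum model of acetonitrile the calculation returns -3.5 kcal/mol for the cyclobutyl member and -7.8 kcal/mol for the 3,5-difluorophenyl member; the two differ by 4.3 kcal/mol, with the 3,5-difluorophenyl member the lower.

Subtracting the cyclobutyl member's reaction energy from the 3,5-difluorophenyl member's gives the energy of a formal exchange: the 3,5-difluorophenyl member's reaction forwards, the cyclobutyl member's backwards.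

The shifts from the gas phase to the conductor-like model of acetonitrile are -0.1 kcal/mol (the cyclobutyl member) and -0.1 kcal/mol (the 3,5-difluorophenyl member): the difference stays at -4.3 kcal/mol, the same to the tenth.

In this class, where 140 pairs of 63 reactions are counted, a pair's difference changes by a median of 0.2 kcal/mol, against 0.2 kcal/mol for a reaction energy alone, both as sizes; in eight pairs out of ten the change is 0.6 kcal/mol or less; 90 pairs can be ranked in the gas phase, and in the conductor-like model of acetonitrile the ranking is unchanged in 87, reversed in none and lost, as too close, in 3; this pair was itself counted.

Looking ahead to the next pair of this class, estimate the difference in the conductor-like model of acetonitrile by the one in the gas phase; eight times out of ten the two lie within 0.6 kcal/mol; the lower member stays the lower in 87 of 90 pairs that can be ranked; for a single reaction energy the median shift, 0.2 kcal/mol, is not above the 0.2 kcal/mol by which a difference changes; whether the continuum model is right in itself, these counts do not say.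

The rule holds exactly here: the difference is the same to the tenth at both settings; the ranking is the same both times: the 3,5-difluorophenyl member lies lower in the gas phase and in the conductor-like model of acetonitrile.

How often such an estimate holds was counted on some computed cases of the class; for further cases it may hold less often.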